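Which groups sit on or next to the reacting atoms in `[CH3:3][OH:5].FC[CH:9]=[O:7]>>[CH2:3]=[O:5].FC[CH2:9][OH:7]`? The step drawn here, read from left to right, is an uncatalysed transfer of two hydrogens from an alcohol to a carbonyl group.

What does the alcohol bring to the reacting atoms? The alcohol is methanol, `[CH3:3][OH:5]`. Its carbon, C3, bears three hydrogens and the oxygen O5, and H3 is the one of these hydrogens that moves. O5 bears H5 and is bonded to C3. Neither atom carries any further carbon group.

What does the carbonyl partner bring? This molecule is fluoroacetaldehyde, `[O:7]=[CH:9]CF`. Its carbonyl carbon, C9, bears one hydrogen, a fluoromethyl group and the doubly bonded oxygen O7. The fluorine therefore sits on the carbon next to C9, one atom away from the reacting centre. O7 is bonded to C9 alone.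

Which bonds change, and between which atoms? Four bonds to hydrogen are involved. The H3-C3 bond breaks, and H3 goes to the carbonyl carbon, where the H3-C9 bond forms. The O5-H5 bond breaks, and H5 goes to the carbonyl oxygen, where the H5-O7 bond forms. One hydrogen thus passes from carbon to carbon, the other from oxygen to oxygen. C3-O5 rises to a double bond, and C9-O7 drops to a single bond. No bond of the fluoromethyl group is among those that change.

What is new on the right? The products are formaldehyde, `[CH2:3]=[O:5]`, and fluoroethanol, `[OH:7][CH2:9]CF`. C3 now bears two hydrogens and a doubly bonded oxygen, while C9 bears two hydrogens, the fluoromethyl group and a hydroxyl group.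

On geometries from B3LYP-D3(BJ)/def2-SVP throughout: electronic energies in the gas phase, with barriers from the separated molecules. The barrier of this step: 22.9 kcal/mol at B3LYP/def2-SVP; 19.6 kcal/mol at B3LYP-D3(BJ)/def2-SVP; the move, -3.3 kcal/mol. The class's own record, 92 steps computed alike: a median move of -5.1 kcal/mol, eight of ten from -6.5 kcal/mol to -4.1 kcal/mol: this step lies over the upper end of that span. What to allow for on a next step of this class computed alike: 1.4 kcal/mol around the barrier at B3LYP/def2-SVP with the class's median added, as in eight of ten or more of these steps. This step's own sum, 17.8 kcal/mol, misses its barrier at B3LYP-D3(BJ)/def2-SVP by 1.8 kcal/mol: more than the allowance; without the median added the miss is 3.3 kcal/mol; this step is itself among the 92 steps counted. On the same geometries the more reliable ωB97M-V/def2-TZVP gives this step a barrier of 29.0 kcal/mol.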